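How far along its path has the saddle point of this step come, and where does it stand among steps of its kind?

Let us begin at the reactant end of the path, where no bond has started to change and each molecule still has the bonds it is drawn with. The whole step is `Clc1ccc([C:7]#[N+:6][S-:4])cc1.C1CC1[C:1]#[CH:3]>>Clc1ccc(-[c:7]2[n:6][s:4][c:1](C3CC3)[cH:3]2)cc1`. As drawn, from left to right, this step is a 1,3-dipolar cycloaddition of a nitrile sulfide to an alkyne.

Take the nitrile sulfide, `[S-:4][N+:6]#[C:7]c1ccc(Cl)cc1`. Its reacting part is a chain of three atoms in a row: C7, N6 and S4. C7 is joined to N6 by a triple bond, N6 carries the formal positive charge, and S4, at the end of the chain, carries the formal negative charge. C7 has one further substituent, a benzene ring, and that ring bears a chlorine atom at the para position, opposite the point of attachment.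

Now take the alkyne, `[CH:3]#[C:1]C1CC1`. Its triple bond is C3-C1. C3 is the terminal carbon and bears one hydrogen. C1 is the inner carbon and bears a cyclopropyl group. That group is a ring of three carbon atoms.

Read across the arrow next. Two bonds form. C7-C3 is a new bond, joining the carbon that bears the chlorophenyl group to the terminal carbon of the alkyne. S4-C1 is the other new bond, joining the sulfur to the carbon that bears the cyclopropyl group. No bond breaks as drawn. C7-N6 and C3-C1, both drawn triple in the reactants, stay bonds in the product, each at a reduced order. The nitrogen and the sulfur stay bonded to each other.

The product, `Clc1ccc(-[c:7]2[cH:3][c:1](C3CC3)[s:4][n:6]2)cc1`, holds a five-membered ring of one sulfur, one nitrogen and three carbon atoms. Reading round that ring, we pass C7, N6, S4, C1 and C3, and return to C7. C7 keeps the chlorophenyl group, C1 keeps the cyclopropyl group, and C3 keeps its hydrogen. The sulfur therefore stands next to the carbon with the cyclopropyl group, and the carbon with the hydrogen stands between the two substituted carbons.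

Counted from the complex of the two partners, the energies are electronic, at B3LYP-D3(BJ)/def2-SVP in the gas phase; how far a bond has come is measured by the share made of its change in Wiberg bond order from end to end of the path. 15.9 kcal/mol is the barrier, -72.0 kcal/mol the reaction energy. At the saddle point C7-C3 measures 2.25 Å (bond order 0.25) and S4-C1 measures 2.87 Å (bond order 0.18). At the saddle point the two forming bonds have come 18% of their way on the mean; its class, 205 steps computed alike, has a median of 18%, with eight of ten from 16% to 20%: this step lies inside that span. Cut in two at their median reaction energy, -75.4 kcal/mol, these steps part so: the more downhill half has its saddle points at a median of 17%, the other half at 19%: in this class the bonds have come less far at the saddle points of the more downhill steps; this step is of the less downhill half. The 87 classes computed alike, cut in three by their median reaction energies: in the most downhill third (-107.9 kcal/mol to -31.5 kcal/mol) the classes' saddle points lie at a median of 27%, in the middle third at 39%, in the third at the uphill end (-9.5 kcal/mol to +39.7 kcal/mol) at 51%; this step's class, at -75.4 kcal/mol, is of the first third; for related steps textbooks know this direction, the more downhill the earlier the saddle point, as the Hammond postulate. On a next step of this step's class allow for 2 points to either side of the class's median: eight of ten or more of its steps lie within that; less far the more downhill that next step is. With the geometries unchanged, a better level, ωB97M-V/def2-TZVP, gives this step a reaction energy of -79.9 kcal/mol. At ωB97M-V/def2-TZVP the median reaction energy for this step's class would be about -83 kcal/mol in place of -75.4 kcal/mol.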